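In `CC(C)(C)[N:9]=[N+:2]=[N-:5].C/[CH:3]=[CH:1]/C>>CC(C)(C)[N:9]1[N:2]=[N:5][C@@H:1](C)[C@@H:3]1C` two new bonds have to be made, N9-C3 and N5-C1. In the same step C3-C1 drops to a single bond, and N9-N2 drops to a single bond as well. Neither of these two pairs of atoms comes apart. The tert-butyl group stays on N9, and C1 and C3 each keep their methyl group. The new ring has five atoms: N9, N2, N5, C1 and C3.

The step drawn here, read from left to right, is a 1,3-dipolar cycloaddition of an azide to an alkene.

How high is the saddle point between the two molecules and this ring? Is there one answer, or does the answer depend on where the count begins and on the method that supplies the energy?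

The height comes first, and a height needs a frame. The setting, unless another is named: electronic energy, ωB97M-V/def2-TZVP//B3LYP-D3(BJ)/def2-SVP, the gas phase, with a barrier measured from the separated molecules. In that frame the calculation assigns this step a barrier of 22.0 kcal/mol above the separated molecules, in electronic energy at ωB97M-V/def2-TZVP//B3LYP-D3(BJ)/def2-SVP in the gas phase.

From where else can the count begin? The two partners also form a complex, a minimum at the reactant end of the path, and this gives a second zero. The same saddle point then carries a barrier of 25.3 kcal/mol above the complex of the two partners, in electronic energy at ωB97M-V/def2-TZVP//B3LYP-D3(BJ)/def2-SVP in the gas phase. How far apart do the two zeros lie at the level of the geometries? Counted from the complex of the two partners the barrier in electronic energy at B3LYP-D3(BJ)/def2-SVP in the gas phase is 4.4 kcal/mol higher than counted from the separated molecules. Keep basis-set superposition in mind: with a double-zeta basis, partners that sit close use each other's basis functions, so the complex and the saddle point both come out a few kcal/mol too low relative to the separated molecules.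

What happens if the structures stay as they are and only the method of the energy changes? One set of structures, the saddle point and the minima on both sides as optimised at B3LYP-D3(BJ)/def2-SVP, gives a barrier in electronic energy above the separated molecules in the gas phase of 15.7 kcal/mol at B3LYP-D3(BJ)/def2-SVP, 14.6 kcal/mol at B3LYP-D3(BJ)/6-31G(d), 19.9 kcal/mol at B3LYP-D3(BJ)/def2-TZVP and 22.0 kcal/mol at ωB97M-V/def2-TZVP.

Each change can also be read on its own, against the level of the geometries. In electronic energy in the gas phase, the change from B3LYP-D3(BJ)/def2-SVP to B3LYP-D3(BJ)/6-31G(d)//B3LYP-D3(BJ)/def2-SVP lowers the barrier, counted from the separated molecules, by 1.1 kcal/mol. In electronic energy in the gas phase, the change from B3LYP-D3(BJ)/def2-SVP to B3LYP-D3(BJ)/def2-TZVP//B3LYP-D3(BJ)/def2-SVP raises the barrier, counted from the separated molecules, by 4.2 kcal/mol.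

Where does the step lead? The path ends at the ring `C[C@@H]1N=NN(C(C)(C)C)[C@H]1C`, with both new bonds in place.

The step shows a reaction energy of -21.2 kcal/mol between the minima at the two ends of the path, in electronic energy at B3LYP-D3(BJ)/def2-SVP in the gas phase.

The calculation also finds a reaction energy of -25.6 kcal/mol between the minima at the two ends of the path, in electronic energy at ωB97M-V/def2-TZVP//B3LYP-D3(BJ)/def2-SVP in the gas phase.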